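In `CC(C)[N:6]=[N+:5]=[N-:2].C1COC([C:7]#[CH:3])O1>>CC(C)[n:6]1[n:5][n:2][cH:3][c:7]1C1OCCO1` you have two bonds to make, N6-C7 and N2-C3, and neither partner has a bond that breaks outright. N6, N5, N2, C3 and C7 end up in one ring. What do we change? Only the group on N6: the isopropyl group gives way to the methylsulfonyl group, as in `CS(=O)(=O)[N:6]=[N+:5]=[N-:2]`, and the other partner, `C#CC1OCCO1`, stays as it is. That group sits directly on an atom that takes a new bond, with N2 at the other end of the azide.

Two things are open for you. What does this one swap do to the barrier? And what happens at each reacting end of the azide?

A word on the energies: unless the sentence names something else, read every energy as electronic energy at ωB97M-V/def2-TZVP on geometries from B3LYP-D3(BJ)/def2-SVP in the gas phase and every barrier as measured from the complex of the two partners. Now the barrier itself. In the calculation, going from the methylsulfonyl member to the isopropyl member lowers the barrier in electronic energy above the complex of the two partners at ωB97M-V/def2-TZVP//B3LYP-D3(BJ)/def2-SVP in the gas phase by 1.5 kcal/mol, from 22.8 kcal/mol to 21.3 kcal/mol.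

Next, put the two transition states beside each other and judge for yourself. For the charges and the bonds, by bond order is meant the Wiberg bond order in the IAO basis, by charge the IAO charge, at B3LYP-D3(BJ)/def2-SVP. Which of the two new bonds has come further in each member? N2-C3 and N6-C7 are about equally far along at the transition state of the methylsulfonyl member, and N2-C3 and N6-C7 are about equally far along at the transition state of the isopropyl member. Where on the path do you stand? The transition state is early in both members. And the other measures of progress? The two members are about the same in the mean share of their change in bond order that the two forming bonds have made, the charge on C3 and the synchronicity, all at the transition state. Where does the step end? The reaction energy in electronic energy between the minima at the two ends of the path at ωB97M-V/def2-TZVP//B3LYP-D3(BJ)/def2-SVP in the gas phase for the methylsulfonyl member, -62.6 kcal/mol, is higher than that for the isopropyl member, -72.5 kcal/mol.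

That leaves the charges at the transition state. What sits on N6, the atom bearing the group? The charge on N6 at the transition state of the methylsulfonyl member, -0.46 e, is more negative than that at the transition state of the isopropyl member, -0.21 e. And on C7, its new partner? The calculation has C7 with a charge of -0.03 e at the transition state of the methylsulfonyl member, beside C7 with a charge of -0.05 e at the transition state of the isopropyl member. Now cross to the other end of the azide. What sits on N2? The charge on N2 at the transition state of the methylsulfonyl member, -0.11 e, is more positive than that at the transition state of the isopropyl member, -0.17 e. Does the charge on N2 go along with the barrier here?

In this pair the lower barrier in electronic energy above the complex of the two partners at ωB97M-V/def2-TZVP//B3LYP-D3(BJ)/def2-SVP in the gas phase goes with the more negative charge on N2 at the transition state.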